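Which bonds have to be made and broken in `c1cc(/[CH:4]=[CH:5]\[CH2:8][N:9]=[N+:2]=[N-:3])ccn1>>c1cc([C@@H:4]([N:3]=[N+:2]=[N-:9])[CH:5]=[CH2:8])ccn1`? N3-C4 forms and N9-C8 breaks. As drawn, from left to right, this step is a [3,3]-sigmatropic shift of an allylic azide (Winstein rearrangement). What are you looking at on the left? A pyridine ring carries a three-carbon chain on the carbon opposite its ring nitrogen. C4 is the chain carbon bonded to that ring; it bears one hydrogen and is double-bonded to C5. C5 bears one hydrogen and is joined to C8, a methylene carbon. C8 holds the azide group through N9, with N2 in the middle of the group and N3 at its free end. And where does the azide group stand on the right? You find it on C4, now attached through N3, with N9 as its free end. C4 now bears the pyridine ring, a hydrogen, N3 and C5. C5-C4 drops to a single bond. C8-C5 rises to a double bond, which leaves C8 as the methylene end of the chain. Both barriers are electronic energies in the gas phase, counted from the reactant at its lowest located minimum, on geometries from B3LYP-D3(BJ)/def2-SVP. The barrier of this step: 26.8 kcal/mol at B3LYP-D3(BJ)/def2-SVP; 24.4 kcal/mol at B3LYP-D3(BJ)/def2-TZVP; the move, -2.4 kcal/mol. Of its class 71 steps are computed alike: for them that move has a median of -2.2 kcal/mol, and eight of ten lie between -2.6 kcal/mol and -1.6 kcal/mol: this step lies inside that span. An estimate for a next step of the class computed alike: its barrier at B3LYP-D3(BJ)/def2-SVP and the class's median on top, 0.6 kcal/mol either way, for the barrier at B3LYP-D3(BJ)/def2-TZVP; eight of ten or more of the counted steps bear that out. Taken as it is, this step's barrier at B3LYP-D3(BJ)/def2-SVP misses the one at B3LYP-D3(BJ)/def2-TZVP by 2.4 kcal/mol; adding the median gives 24.6 kcal/mol and leaves 0.2 kcal/mol: within the allowance. This step is not among the 71 steps counted.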